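`CO[C:1]1=[C:9](C(C)=O)[C@@H:6]2CC[C@H:8]1[C:5]2=[O:4]`

A: Start with the bridge. C5 carries the carbonyl oxygen O4 and is bonded to the two bridgeheads, C6 and C8. C8 is bonded to C1, which bears the methoxy group. C6 is bonded to C9, which bears the acetyl group. C1 and C9 share a double bond, and a two-carbon chain links C6 and C8.

B: And what is drawn on the two sides?

A: The step as drawn is `CO[C:1]1=[C:9](C(C)=O)[C@@H:6]2CC[C@H:8]1[C:5]2=[O:4]>>CO[C:1]1=[CH:8]CC[CH:6]=[C:9]1C(C)=O.[C-:5]#[O+:4]`.

A: The step drawn here, read from left to right, is a cheletropic loss of carbon monoxide from a cyclic ketone to a diene.

B: Which bonds change, reading only the structures?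

A: C6-C5 and C8-C5 break, so C5 and O4 leave as carbon monoxide and a six-membered ring remains. C6-C9 rises to a double bond, C1-C8 rises to a double bond, C5-O4 rises to a triple bond, and C9-C1 drops to a single bond.

B: Where do the geometries come from?

A: The saddle point and the minima on both sides were optimised at B3LYP-D3(BJ)/def2-SVP, in the gas phase. Every other level is a single point on those geometries.

B: Then two questions are open. How high is the barrier, and how far does the number differ from level to level?

A: What follows is electronic energy at B3LYP-D3(BJ)/def2-SVP in the gas phase wherever nothing else is named, with each barrier counted from the reactant at its lowest located minimum. For this step, the calculation gives a barrier in electronic energy above the reactant at its lowest located minimum at B3LYP-D3(BJ)/def2-SVP in the gas phase that comes to 35.7 kcal/mol.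

B: And the single points?

A: The step has a barrier in electronic energy above the reactant at its lowest located minimum at B3LYP/def2-SVP//B3LYP-D3(BJ)/def2-SVP in the gas phase that comes to 36.3 kcal/mol. Next comes a barrier in electronic energy above the reactant at its lowest located minimum at M06-2X/6-31G(d)//B3LYP-D3(BJ)/def2-SVP in the gas phase that comes to 37.1 kcal/mol. Then comes a barrier in electronic energy above the reactant at its lowest located minimum at M06-2X/6-311+G(d,p)//B3LYP-D3(BJ)/def2-SVP in the gas phase that comes to 36.1 kcal/mol. The remaining single point gives a barrier in electronic energy above the reactant at its lowest located minimum at ωB97X-D/def2-SVP//B3LYP-D3(BJ)/def2-SVP in the gas phase that comes to 43.6 kcal/mol.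

B: Now the reaction energies. What separates the two sides at each level?

A: The step starts with a reaction energy of 13.7 kcal/mol in electronic energy between the separate, relaxed molecules of the two sides at B3LYP-D3(BJ)/def2-SVP in the gas phase. Next comes a reaction energy of 9.6 kcal/mol in electronic energy between the separate, relaxed molecules of the two sides at B3LYP/def2-SVP//B3LYP-D3(BJ)/def2-SVP in the gas phase. Then comes a reaction energy of 11.4 kcal/mol in electronic energy between the separate, relaxed molecules of the two sides at M06-2X/6-31G(d)//B3LYP-D3(BJ)/def2-SVP in the gas phase. After that stands a reaction energy of 8.3 kcal/mol in electronic energy between the separate, relaxed molecules of the two sides at M06-2X/6-311+G(d,p)//B3LYP-D3(BJ)/def2-SVP in the gas phase. The remaining single point gives a reaction energy of 17.2 kcal/mol in electronic energy between the separate, relaxed molecules of the two sides at ωB97X-D/def2-SVP//B3LYP-D3(BJ)/def2-SVP in the gas phase.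

B: Back to the barrier. How far does each level stand from the geometry's own level, beginning with the dispersion term?

A: At B3LYP-D3(BJ)/def2-SVP, in electronic energy, the D3(BJ) dispersion term moves the barrier, counted from the reactant at its lowest located minimum, by 0.6 kcal/mol, which counts as about the same.

B: And the next pair of levels?

A: Set against B3LYP-D3(BJ)/def2-SVP, M06-2X/6-31G(d)//B3LYP-D3(BJ)/def2-SVP raises the barrier, counted from the reactant at its lowest located minimum, by 1.4 kcal/mol, both in electronic energy in the gas phase. Then, with the second basis set, set against B3LYP-D3(BJ)/def2-SVP, M06-2X/6-311+G(d,p)//B3LYP-D3(BJ)/def2-SVP moves the barrier, counted from the reactant at its lowest located minimum, by 0.4 kcal/mol, which counts as about the same, both in electronic energy in the gas phase.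

B: And the remaining level?

A: Set against B3LYP-D3(BJ)/def2-SVP, ωB97X-D/def2-SVP//B3LYP-D3(BJ)/def2-SVP raises the barrier, counted from the reactant at its lowest located minimum, by 7.9 kcal/mol, both in electronic energy in the gas phase.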